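`N#CC[N:1]=[N+:2]=[N-:6].CC(=O)N[C:4](C)=[CH2:8]>>CC(=O)N[C@@:4]1(C)[N:6]=[N:2][N:1](CC#N)[CH2:8]1`

`N#CC[N:1]=[N+:2]=[N-:6].C[C:4](C)=[CH2:8]>>C[C:4]1(C)[N:6]=[N:2][N:1](CC#N)[CH2:8]1`

The pair shown is made of two reactions of a single class: each time, from left to right as drawn, a 1,3-dipolar cycloaddition of an azide to an alkene.

The acetamido member and the methyl member start from one azide: a chain of N1, N2 and N6 with a cyanomethyl group on N1, a positive formal charge on N2 and a negative formal charge on N6. Its partner on the left-hand side is, in each member, an alkene with a double bond between C4 and the methylene carbon C8, and with a methyl group on C4. The right-hand side of each member is one molecule, a five-membered ring of N1, N2, N6, C4 and C8 that carries no formal charges. This ring has two bonds that the left-hand side lacks: N1-C8 and N6-C4. No bond is gone outright. C8-C4 drops to a single bond, and so does N1-N2. The one group that is changed is the second substituent on C4: the acetamido member has an acetamido group there, attached through its nitrogen, and the methyl member has a second methyl group. On both sides of each reaction, this group stands directly on C4, an atom whose bonds change.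

Both reaction energies are defined alike: the difference between the separate, relaxed molecules of the two sides, with the left-hand side subtracted; lower means more negative or less positive, and a lower member is named only where the two differ by more than 1.0 kcal/mol; reactants and products keep the structures optimised at B3LYP-D3(BJ)/def2-SVP, where their harmonic frequencies are computed as well; the level B3LYP-D3(BJ)/def2-SVP and the gas phase are common to the four reaction energies; each free energy is that of ideal gases at 1 atm and 298.15 K; two molecules end as one in both reactions: translation and rotation are given up for vibration, a loss of entropy that the free energy counts and the electronic energy does not. In electronic energy, -31.4 kcal/mol is computed as the reaction energy of the acetamido member, -31.8 kcal/mol as that of the methyl member; with a difference of 0.4 kcal/mol no lower member is named. The acetamido member has a reaction energy of -11.9 kcal/mol in free energy, the methyl member one of -14.2 kcal/mol; the difference comes to 2.3 kcal/mol, and the lower value belongs to the methyl member. Run the methyl member's reaction forwards and the acetamido member's backwards, on paper: the energy of that exchange is the methyl member's reaction energy less the acetamido member's. Between electronic energy and free energy the shifts in reaction energy are +19.5 kcal/mol for the acetamido member, +17.6 kcal/mol for the methyl member; the difference between the two changes by 1.9 kcal/mol, from -0.4 kcal/mol to -2.3 kcal/mol. In this class, where 490 pairs of 505 reactions are counted, this change of the kind of energy shifts a reaction energy by 17.6 kcal/mol and the difference within a pair by 0.4 kcal/mol, median sizes; in eight pairs out of ten the difference changes by at most 0.7 kcal/mol; for the 350 pairs that can be ranked in electronic energy, the ranking in free energy is the same in 320, reversed in 1 and too close to call in 29; this pair is one of the pairs counted for the class. For one more pair from the class, the difference in electronic energy serves as the estimate in free energy, to within 0.7 kcal/mol eight times out of ten; in 320 of the 350 ranked pairs the lower member stays the same; for a single reaction energy the median shift is 17.6 kcal/mol: at least twice a difference's 0.4 kcal/mol; agreement between the two settings is counted; the accuracy of the harmonic treatment is a separate matter. Carried over unchanged, this pair's difference would be off by 1.9 kcal/mol, outside the 0.7 kcal/mol allowed; the call is too close in electronic energy; in free energy the lower reaction energy belongs to the methyl member.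

How often such an estimate holds was counted on some computed cases of the class; for further cases it may hold less often.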